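In `FC(F)(F)O[C:6]([O:8][CH2:5][CH:2]=[CH2:9])=[CH2:7]` the carbon C6 carries three things: a terminal methylene C7 through a double bond, a trifluoromethoxy group, and the oxygen O8. O8 is joined to the methylene C5 of an allyl group, whose carbon C2 is doubly bonded to the terminal methylene C9. From C7 through C6, O8, C5 and C2 to C9 runs a chain of six atoms with a double bond at each end. The product `FC(F)(F)O[C:6](=[O:8])[CH2:7][CH2:9][CH:2]=[CH2:5]` shows what becomes of this chain. C7-C9 forms and O8-C5 breaks. C6-O8 rises to a double bond, giving the carbonyl group of a trifluoromethyl ester, and C5-C2 rises to a double bond, giving a new terminal alkene. C7-C6 drops to a single bond, and C2-C9 drops to a single bond. One bond forms and one breaks in the same step, and the trifluoromethoxy group stays on C6 throughout. At the saddle point the reacting atoms form a ring of six atoms, in the boat shape. How high does this saddle point lie above the reactant, and how does the answer depend on the level chosen for the energy? A convention is needed here: the level is B3LYP-D3(BJ)/def2-SVP in the gas phase and the energies are given in electronic energy, unless something else is named; a barrier is counted from the reactant at its lowest located minimum. The saddle point and the minima on both sides were optimised at this level, and every other level is a single point on those structures. On its own structures the calculation gives a barrier in electronic energy above the reactant at its lowest located minimum at B3LYP-D3(BJ)/def2-SVP in the gas phase that comes to 20.6 kcal/mol. The energy set free by the step appears as a reaction energy of -31.2 kcal/mol in electronic energy between the separate, relaxed molecules of the two sides at B3LYP-D3(BJ)/def2-SVP in the gas phase. What do the other levels give for the same step? With the second basis set comes a barrier in electronic energy above the reactant at its lowest located minimum at B3LYP-D3(BJ)/6-31G(d)//B3LYP-D3(BJ)/def2-SVP in the gas phase that comes to 18.6 kcal/mol. Against the geometry's own level, in electronic energy in the gas phase, the change from B3LYP-D3(BJ)/def2-SVP to B3LYP-D3(BJ)/6-31G(d)//B3LYP-D3(BJ)/def2-SVP lowers the barrier, counted from the reactant at its lowest located minimum, by 2.0 kcal/mol. The next single point yields a barrier in electronic energy above the reactant at its lowest located minimum at B3LYP/6-31G(d)//B3LYP-D3(BJ)/def2-SVP in the gas phase that comes to 21.4 kcal/mol. For this pair, in electronic energy in the gas phase, the change from B3LYP-D3(BJ)/def2-SVP to B3LYP/6-31G(d)//B3LYP-D3(BJ)/def2-SVP moves the barrier, counted from the reactant at its lowest located minimum, by 0.8 kcal/mol, which counts as about the same. The remaining level has a barrier in electronic energy above the reactant at its lowest located minimum at ωB97X-D/def2-TZVP//B3LYP-D3(BJ)/def2-SVP in the gas phase that comes to 26.2 kcal/mol. Here, in electronic energy in the gas phase, the change from B3LYP-D3(BJ)/def2-SVP to ωB97X-D/def2-TZVP//B3LYP-D3(BJ)/def2-SVP raises the barrier, counted from the reactant at its lowest located minimum, by 5.6 kcal/mol.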